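Reaction as drawn: `C1CCC(c2cc(S(c3c(C)cc(NC(=O)C(=O)O)cc3C)(=O)=O)c[c:5]c2OC[CH:9]=[CH2:4])CC1>>Cc1cc(cc(C)c1S(c1c[c:5]2[CH2:4][CH:9]COc2c(c1)C1CCCCC1)(=O)=O)NC(C(O)=O)=O`. C5 is the ring carbon with the open valence. One neighbour is the ring carbon bearing the ether oxygen; the other carries only hydrogen. The oxygen holds a methylene, then comes C9 with one hydrogen, then the terminal C4 with two, so the allyl group hangs off the ring right next to C5. The cyclohexyl group stands on the other side of the oxygen-bearing carbon. The sulfonyl group stands para to that carbon and links to a second aryl ring with two methyl groups flanking the sulfur and an amide side chain ending in a carboxylic acid. Neither group sits on a reacting atom.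

What has to change? C4-C5 forms. C4-C9 drops to a single bond. The new ring in the product has six members: two aromatic carbons, the oxygen and the three carbons of the former allyl group. The unpaired electron sits on C9 in the product as drawn. As drawn, the step is an attack of an aryl radical on an allyl group that closes a six-membered ring.

Open questions: how far apart are the two carbons of the new bond at the saddle point, and how much has the double bond stretched there? How high is the barrier, and where does the step finish?

The transition state has C4-C5 measuring 2.32 Å in the transition state and C4-C9 at 1.34 Å in the transition structure. For comparison, the reactant has C4-C9 measuring 1.32 Å in the path's first minimum. The product has C4-C5 of length 1.51 Å at the path's product end and C4-C9 at 1.48 Å at the path's product end.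

Now the energies: numbers mean gas-phase electronic energy, counted from the reactant-side minimum. Both geometries and energies were taken from a neural network potential named OrbMol v2. For this closure the calculation yields a barrier that comes to 8.2 kcal/mol. The balance of the step is a reaction energy that comes to -38.3 kcal/mol between the minima at either end. The barrier belongs to a single initial conformer. The potential mimics ωB97M-V with def2-TZVPD.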